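`CC(=O)N[CH2:1][CH2:7][N+:5](C)(C)[O-:4]`

Let us start with what has to change on the board: H1-O4 forms, H1-C1 breaks, C7-N5 breaks, and C1-C7 rises to a double bond. All four changes belong to the same step.

Our reactant is `CC(=O)N[CH2:1][CH2:7][N+:5](C)(C)[O-:4]`. Reading along the chain, the acetylated nitrogen sits on C1, C1 is joined to C7, and C7 carries N5. N5 bears two methyl groups and O4, and as drawn N5 has a formal positive charge and O4 a formal negative one. So the oxygen that takes H1 is attached to the nitrogen that departs from C7, and one molecule becomes two. On one side we write `[CH2:7]=[CH:1]NC(C)=O`, with C1 and C7 now doubly bonded. On the other we write `C[N:5](C)[OH:4]`, where O4 carries the former H1 and N5 keeps its two methyl groups.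

The saddle point and the minima on both sides are optimised at B3LYP-D3(BJ)/def2-SVP in gas phase, and B3LYP/6-31G(d) and ωB97M-V/def2-TZVP come in as single points on those geometries. Two questions stay open on our board. What does going from the geometry's own level to each of the other two do to the barrier? And how high is the barrier at each level? What follows is electronic energy at B3LYP-D3(BJ)/def2-SVP in the gas phase wherever nothing else is named, with each barrier counted from the reactant at its lowest located minimum.

We go through the two single points in the order we named them. In the calculation, in electronic energy in the gas phase, the change from B3LYP-D3(BJ)/def2-SVP to B3LYP/6-31G(d)//B3LYP-D3(BJ)/def2-SVP raises the barrier, counted from the reactant at its lowest located minimum, by 4.4 kcal/mol. Turning to the second single point, in electronic energy in the gas phase, the change from B3LYP-D3(BJ)/def2-SVP to ωB97M-V/def2-TZVP//B3LYP-D3(BJ)/def2-SVP raises the barrier, counted from the reactant at its lowest located minimum, by 7.9 kcal/mol.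

Now we write the barriers themselves beside the levels, in the same order. As computed, with the saddle point and the minima on both sides kept as optimised at B3LYP-D3(BJ)/def2-SVP, the barrier in electronic energy above the reactant at its lowest located minimum in the gas phase comes to 25.1 kcal/mol at B3LYP-D3(BJ)/def2-SVP, 29.5 kcal/mol at B3LYP/6-31G(d) and 32.9 kcal/mol at ωB97M-V/def2-TZVP.

One more question goes on the board: what separates the two sides of the step, taken as separate molecules? We begin again with the geometry's own level, then take the single points in their order. The calculation arrives at a reaction energy in electronic energy between the separate, relaxed molecules of the two sides at B3LYP-D3(BJ)/def2-SVP in the gas phase that comes to 8.2 kcal/mol. Next on our list stands a reaction energy in electronic energy between the separate, relaxed molecules of the two sides at B3LYP/6-31G(d)//B3LYP-D3(BJ)/def2-SVP in the gas phase that comes to 5.3 kcal/mol. Last comes a reaction energy in electronic energy between the separate, relaxed molecules of the two sides at ωB97M-V/def2-TZVP//B3LYP-D3(BJ)/def2-SVP in the gas phase that comes to 8.9 kcal/mol.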